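What does this step cost? I write down the structures.

`[nH:1]1[c:11](cccc1)=[O:10].CC(C)(C)O[C@:9](Oc1ccccc1)([N@@H+:6]1CCc2nc(Cc3ccccc3)ncc2C1)[O-:5]>>O([C@@:9](Oc1ccccc1)([OH:5])[N:6]1Cc2c(nc(nc2)Cc2ccccc2)CC1)C(C)(C)C.c1cc[n:1][c:11]([OH:10])c1`

I read the left side. The pyridone carries H1 on N1, and O10 is its carbonyl oxygen, on C11. In the substrate, C9 bears a tert-butoxy oxygen, a phenoxy oxygen, O5 and N6. O5 carries a formal negative charge. N6 carries a formal positive charge and H6. The benzyl group on the far ring holds no reacting atom.

Now the right side. O5 carries the former H1 and O10 carries the former H6. N1 and N6 carry no hydrogen, and the formal charges are gone. The tert-butoxy and phenoxy groups stay on C9 on both sides.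

I count. Two bonds form: O5-H1 and H6-O10. Two bonds break: N6-H6 and N1-H1.

As drawn, the step is a proton relay through 2-pyridone which converts a zwitterionic tetrahedral adduct into the neutral form.

So each hydrogen has a nitrogen partner on the left and an oxygen partner on the right. H1 belongs to N1 and then to O5. H6 belongs to N6 and then to O10. Where does each hydrogen stand at the transition state? Which nitrogen holds its hydrogen closer there, and which oxygen?

I need a baseline for the two bonds that break. The computation gives an N6-H6 separation of 1.05 Å in the path's first minimum and N1-H1 measuring 1.04 Å at the path's start.

Now the saddle point. N6-H6 at the transition state, 1.21 Å, is shorter than N1-H1, 1.30 Å.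

And the two bonds that form? H6-O10 at the transition state, 1.29 Å, is longer than O5-H1, 1.19 Å.

I set the right side beside that: O5-H1 measuring 1.00 Å at the product end and H6-O10 measuring 0.99 Å in the path's last minimum.

I want a second measure of the same four bonds, and I note that GFN2-xTB provided the Wiberg bond orders. For H1 I get a bond order of 0.46 for O5-H1 in the transition structure and a bond order of 0.41 for N1-H1. For H6 I get a bond order of 0.35 for H6-O10 and a bond order of 0.53 for N6-H6.

What of C9-O5 and O10-C11, the bonds that hold the two receiving oxygens? I read a bond order of 1.13 for C9-O5 and a bond order of 1.33 for O10-C11.

Now I turn to the cost. I fix the terms: the zero is the minimum at the start of the path, in gas-phase electronic energy, except where stated; at the start of the path the molecules form a single complex. Behind both geometries and energies stands the neural network potential OrbMol v2.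

How high is the climb? The calculation gives a barrier of 6.7 kcal/mol. The path was traced from one starting conformer.

And the balance of the whole step? I close on a reaction energy of -1.5 kcal/mol, from one end of the path to the other, the products staying together as one complex. The potential imitates ωB97M-V/def2-TZVPD. A shift fitted to DFT on similar steps lowered the energy of the saddle point by three tenths of a kcal/mol.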